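`COC(=O)[C:1]#[N+:7][S-:5].CS[CH:4]=[CH2:3]`

What has to be made and what has to be given up at C1-C4, S5-C3, C1-N7 and C4-C3 in `COC(=O)[C:1]#[N+:7][S-:5].CS[CH:4]=[CH2:3]>>COC(=O)[C:1]1=[N:7][S:5][CH2:3][C@@H:4]1SC`? The step drawn here, read from left to right, is a 1,3-dipolar cycloaddition of a nitrile sulfide to an alkene.

Which molecules stand on the left? One is the nitrile sulfide `COC(=O)[C:1]#[N+:7][S-:5]`, an open chain of C1, N7 and S5 in which C1-N7 is drawn triple. N7 carries the formal positive charge and S5 the formal negative one. The other is the alkene `[CH2:3]=[CH:4]SC`, in which C4-C3 is drawn double.

What stands on the right? One molecule, `COC(=O)C1=NSC[C@@H]1SC`, with a five-membered ring and no formal charges.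

Which bonds are new? Two bonds form. C1-C4 joins the carbon end of the nitrile sulfide to the substituted carbon of the alkene, and S5-C3 joins the sulfur end to the methylene end.

Which bonds are gone? No bond breaks outright. C4-C3 drops to a single bond, and C1-N7 is drawn double on the product side.

What sits at the reacting atoms? C1 bears the methyl ester group and no hydrogen. C4 bears the methylthio group and one hydrogen, and C3 bears two hydrogens. In the product C4 is a stereocentre, drawn with one defined configuration.

The class is one in which two molecules become one; geometries, harmonic frequencies and energies are all computed at B3LYP-D3(BJ)/def2-SVP in the gas phase; the two reaction energies told here are taken between the separate, relaxed molecules of the two sides, as the product side's energy less the reactant side's. This step's reaction energy is -50.4 kcal/mol in electronic energy and -46.4 kcal/mol with zero-point energy: a correction of +4.0 kcal/mol. Every vibration keeps some energy even at absolute zero, its zero-point energy; two molecules end as one, so free motion has turned into further vibrations, and the product side holds more zero-point energy. Over 22,029 computed steps of every class in which two molecules become one (up to 28 non-hydrogen atoms), the corrections centre on a median of +4.5 kcal/mol, with four in five between +3.4 kcal/mol and +5.6 kcal/mol; without a class to go by, the estimate is the electronic reaction energy plus 4.5 kcal/mol, give or take 1.1 kcal/mol. That margin comes from the classes counted, most of them cycloadditions, and holds less often outside them. +3.8 kcal/mol is the median correction of 792 counted steps of this one class; four in five of them lie from +3.3 kcal/mol to +4.6 kcal/mol; the step told here stands inside that range. The finer rule puts the reaction energy with zero-point energy of a further step of the class at its electronic reaction energy plus 3.8 kcal/mol, margin 0.8 kcal/mol, that range's farthest reach from its median; it is the correction's spread that the margin measures: how accurate the reaction energy is at this level is another matter. Worked on this step, the rule by the count of molecules gives -45.9 kcal/mol; computed: -46.4 kcal/mol; 0.5 kcal/mol apart, inside the count's margin of 1.1 kcal/mol. By the class's rule the estimate is -50.4 kcal/mol plus 3.8 kcal/mol, or -46.6 kcal/mol: a gap of 0.2 kcal/mol to the computed -46.4 kcal/mol, inside that rule's margin of 0.8 kcal/mol; the nearer estimate is the class's. B3LYP-D3(BJ)/def2-SVP puts this step's electronic reaction energy too high: on the same geometries ωB97M-V/def2-TZVP gives -58.7 kcal/mol.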